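Take the reaction as drawn: `C=CC[N+:2](=[CH2:5])[O-:6].C/[CH:4]=[CH:3]/C=O>>C=CC[N:2]1[CH2:5][C@H:3](C=O)[C@@H:4](C)[O:6]1`. What sits on the reacting atoms? Start on the left, with `C=CC[N+:2](=[CH2:5])[O-:6]`. You see that N2 carries a formal plus charge and has three neighbours: O6, which carries a formal minus charge; C5, joined to N2 by a double bond; and an allyl group. C5 is a bare methylene end, with two hydrogens and no other substituent. The allyl group has a carbon-carbon double bond of its own, one methylene group away from N2, and you find that double bond untouched in the product. Now the partner, `C/[CH:4]=[CH:3]/C=O`. C3 and C4 are the two carbons of its double bond, each with one hydrogen. C4 bears a methyl group. C3 bears an aldehyde group, its carbonyl carbon bonded straight to C3. The methyl group and the aldehyde group stand trans across the double bond as drawn.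

As drawn, from left to right, this step is a 1,3-dipolar cycloaddition of a nitrone to an alkene.

Which bonds change? Two bonds form: C5-C3 and O6-C4. So the methylene end of the nitrone goes to the carbon that bears the aldehyde group, and the oxygen goes to the carbon that bears the methyl group. C5-N2 drops to a single bond, and C3-C4 drops to a single bond. The formal charges are gone from the product, where N2 and O6 are both neutral.

What does that product look like? It is `C=CC[N:2]1[CH2:5][C@H:3](C=O)[C@@H:4](C)[O:6]1`. Walk round its ring and you pass N2, C5, C3, C4, O6 and come back to N2: five atoms, with the nitrogen bonded to the oxygen. The groups have come along: the allyl group on N2, the aldehyde group on C3, the methyl group on C4, two hydrogens on C5. C3 and C4 are now stereocentres, each drawn with a defined configuration.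

And between the two sides? At the saddle point the reacting atoms form a ring of five atoms, and the shape is endo, with the aldehyde's carbonyl group s-cis to the reacting C3-C4 double bond. How far have C5-C3 and O6-C4 come there, and where does this step stand among its like?

How far a bond has come means the share that it has made of its change in Wiberg bond order between the path's two ends; energies are electronic, at B3LYP-D3(BJ)/def2-SVP, in the gas phase, counted from the complex of the two partners. The step has a barrier of 9.9 kcal/mol and a reaction energy of -17.4 kcal/mol. At the saddle point C5-C3 measures 2.27 Å (bond order 0.32) and O6-C4 measures 1.89 Å (bond order 0.49). There the two forming bonds have come 42% of their way on the mean; in its class, 415 steps computed alike, the median is 39% and eight of ten lie between 30% and 42%: this step lies at the upper edge of that span. Of these steps the half with a reaction energy of -20.9 kcal/mol or under has its saddle points at a median of 37%, the other half at 41%: in this class the bonds have come less far at the saddle points of the more downhill steps; this step is of the less downhill half. Three classes, computed alike and ordered by their median reaction energies, each with that median and, behind it, the median of how far the bonds have come at its saddle points: a loss of carbon dioxide from a dioxazolone to an isocyanate (the Lossen type), 65 steps: -46.0 kcal/mol, 45%; this step's class, 415 steps: -20.9 kcal/mol, 39%; a 1,5-shift of an acyl group between the two oxygens of an enol ester of a 1,3-dicarbonyl compound, 73 steps: +0.3 kcal/mol, 50%.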